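Let us start with what stands on the board. The first molecule, `C=C[C:3]#[N+:4][O-:5]`, is a chain in which C3 carries a vinyl group and is triply bonded to N4, which bears a formal positive charge next to the negative O5. The second, `O=C1CCC[CH:6]=[C:9]1Cl`, is a six-membered ring with a ketone; C9 sits next to the carbonyl carbon and carries the chlorine, and C6 is its partner in the double bond, with one hydrogen. In the product `C=C[C:3]1=[N:4][O:5][C@:9]2(Cl)C(=O)CCC[C@H:6]12` the bond C3-C6 forms and the bond O5-C9 forms, C3-N4 drops to a double bond, and C6-C9 drops to a single bond. At the saddle point the reacting atoms form a ring of five atoms.

How high would one put the climb from the drawing alone? The forecaster reasoned that the carbonyl group should speed the addition and that the vinyl group on the dipole should help as well. Against this, it reasoned that closing onto the chlorine-bearing, fully substituted carbon should cost something extra, and that bending a ring alkene out of shape should add to the cost. The barrier was therefore expected somewhat above that of a simple case. For the reaction energy the forecaster argued that trading two pi bonds for two sigma bonds should release much energy. It thought that the lost enone conjugation and the new quaternary carbon would temper the release.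

We now need an energy, and our convention is this: barriers are counted from the separated molecules; unless something else is named they are given in electronic energy, in the gas phase, at ωB97M-V/def2-TZVP//B3LYP-D3(BJ)/def2-SVP. For this saddle point the calculation gives a barrier in electronic energy above the separated molecules at ωB97M-V/def2-TZVP//B3LYP-D3(BJ)/def2-SVP in the gas phase that comes to 12.7 kcal/mol. On that height, the blind forecast of 13.0 kcal/mol for the barrier in electronic energy above the separated molecules at ωB97M-V/def2-TZVP//B3LYP-D3(BJ)/def2-SVP in the gas phase was 0.3 kcal/mol too high, which counts as a hit. The blind forecast of -40.0 kcal/mol for the reaction energy in electronic energy between the separate, relaxed molecules of the two sides at ωB97M-V/def2-TZVP//B3LYP-D3(BJ)/def2-SVP in the gas phase was 7.0 kcal/mol too high.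

Now we walk through the kinds of energy for the same saddle point. With the vibrations at their zero level, going from electronic energy to electronic energy with zero-point energy at B3LYP-D3(BJ)/def2-SVP in the gas phase moves the barrier, counted from the separated molecules, by 0.9 kcal/mol, which counts as about the same. One step further, going from electronic energy to enthalpy at B3LYP-D3(BJ)/def2-SVP in the gas phase moves the barrier, counted from the separated molecules, by 0.4 kcal/mol, which counts as about the same. The free energy of activation is the difference in free energy between the saddle point and the starting molecules, the quantity that enters a rate expression. Here going from electronic energy to free energy (harmonic, 1 atm) at B3LYP-D3(BJ)/def2-SVP in the gas phase raises the barrier, counted from the separated molecules, by 14.1 kcal/mol, and we write next to it a barrier in free energy (harmonic, 1 atm) above the separated molecules at ωB97M-V/def2-TZVP//B3LYP-D3(BJ)/def2-SVP in the gas phase that comes to 26.8 kcal/mol. Treating the soft vibrations differently, we obtain a barrier in free energy (low modes after Grimme, 1 atm) above the separated molecules at ωB97M-V/def2-TZVP//B3LYP-D3(BJ)/def2-SVP in the gas phase that comes to 27.2 kcal/mol. Changing the standard state as well, we end with a barrier in free energy (low modes after Grimme, 1 M) above the separated molecules at ωB97M-V/def2-TZVP//B3LYP-D3(BJ)/def2-SVP in the gas phase that comes to 25.3 kcal/mol.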